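Where on its path does the saddle point of this step lie, `FC(F)(F)[C@@H:5]1[CH:9]=[N:7][CH2:4]1>>FC(F)(F)/[CH:5]=[CH:9]\[N:7]=[CH2:4]`, and how does that place it among steps of its kind?

Let us begin with the bonds that have to be made and broken. C5-C4 breaks, C5-C9 rises to a double bond, N7-C4 rises to a double bond, and C9-N7 drops to a single bond. The step drawn here, read from left to right, is a four-electron ring opening of a 1-azetine.

Now let us go through that slowly, atom by atom. The reactant is a four-membered ring built from three carbons and one nitrogen. Read around it by the labels: C5 is joined to C9, C9 carries the double bond to N7, N7 is joined to C4, and C4 closes back onto C5. The product keeps those four atoms in the same sequence, C5, C9, N7, C4, but as an open chain, and the link between C5 and C4 is gone. Its two double bonds stand at the ends of that chain, C5-C9 at one end and N7-C4 at the other, with C9-N7 as the single bond between them.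

Count what that amounts to. One bond breaks, and no two atoms that were apart in the reactant become bonded. The other three changes lie between atoms that stay joined: two of these links gain a bond order and one gives one up.

Next, look at what sits on the reacting atoms. C5 is the substituted one: it bears a trifluoromethyl group and one hydrogen, and it is the stereocentre of the reactant as drawn. C9 bears one hydrogen. N7 bears neither a hydrogen nor a substituent. C4 is a ring methylene carbon with two hydrogens, and it becomes the methylene end of the product, doubly bonded to N7. The trifluoromethyl group thus stands on one of the two atoms of the breaking bond, and the other atom carries hydrogens alone. In the product the stereocentre is gone: C5 is a doubly bonded carbon with the trifluoromethyl group and one hydrogen, and the double bond as drawn has that group and N7 on the same side.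

At B3LYP-D3(BJ)/def2-SVP in the gas phase: electronic energies, counted from the minimum at the reactant end of the path; a bond's progress is the share made of its change in Wiberg bond order between the path's two ends. 37.1 kcal/mol is the barrier, -4.2 kcal/mol the reaction energy. At the saddle point C5-C4 measures 2.16 Å (bond order 0.55). The breaking bond has come 46% of its way at the saddle point; the 284 steps of its class computed alike show a median of 46%, eight of ten between 44% and 50%: this step lies inside that span. These steps split at their median reaction energy, -6.2 kcal/mol: the more downhill half has its saddle points at a median of 45%, the other half at 47%: in this class the bonds have come less far at the saddle points of the more downhill steps; this step is of the less downhill half. Three classes, computed alike and ordered by their median reaction energies, each with that median and, behind it, the median of how far the bonds have come at its saddle points: 166 steps of the kind an intramolecular Diels-Alder reaction: -36.3 kcal/mol, 35%; 54 steps of the kind a ring closure of an alpha-diazoimine to a 1,2,3-triazole: -22.4 kcal/mol, 20%; this step's own class, 284 steps: -6.2 kcal/mol, 46%.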